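`C[C@@:9]1(CC#N)[CH2:8][O:1][C:6]1=O>>C[C:9](CC#N)=[CH2:8].O=[C:6]=[O:1]`

`COC(OC)[C@@:9]1(C)[CH2:8][O:1][C:6]1=O>>COC(OC)[C:9](C)=[CH2:8].O=[C:6]=[O:1]`

As drawn, from left to right, either reaction is a loss of carbon dioxide from a beta-lactone ([2+2] cycloreversion to an alkene).

The single change between the two structures is the group on C9: the cyanomethyl member carries a cyanomethyl group there, a methylene bearing a cyano group, and the dimethoxymethyl member carries a dimethoxymethyl group, one carbon bearing a hydrogen and two methoxy groups. Each reactant is built on a four-membered ring of three carbons and one oxygen, and one of the ring carbons is a carbonyl carbon. Around that ring, C9 is bonded to C8 and C6 and also bears a methyl group in both members; C8 is a methylene joined to O1, and O1 is joined to the carbonyl carbon C6. Two bonds break in both members: C9-C6 and C8-O1. C9-C8 rises to a double bond, and O1-C6 rises to a double bond. The varied group thus sits directly on a reacting atom, C9, which loses its bond to C6, and the group keeps all of its own bonds. The products of each member are an alkene, with C8 as its methylene end and C9 bearing the methyl and the varied group, and carbon dioxide, made up of C6, O1 and the carbonyl oxygen.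

A gap is called only where it is larger than 1.0 kcal/mol; the barriers are given in electronic energy, all of them at B3LYP-D3(BJ)/def2-SVP; for either member a barrier is the height above the reactant at its lowest located minimum; one set of geometries, from the gas phase, serves both media.

In the gas phase the calculation gives 40.3 kcal/mol for the cyanomethyl member and 38.7 kcal/mol for the dimethoxymethyl member; between the two lies a gap of 1.6 kcal/mol, the dimethoxymethyl member being the lower.

The cyanomethyl member comes to a barrier of 39.6 kcal/mol in a conductor-like polarizable continuum model of toluene, the dimethoxymethyl member to one of 37.8 kcal/mol; the dimethoxymethyl member's is the lower by 1.8 kcal/mol.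

The barriers move by -0.7 kcal/mol for the cyanomethyl member and by -0.9 kcal/mol for the dimethoxymethyl member between the gas phase and the conductor-like model of toluene; the gap between the two, counted as the dimethoxymethyl member's barrier less the cyanomethyl member's, changes from -1.6 kcal/mol to -1.8 kcal/mol, by 0.2 kcal/mol.

For the 196 pairs counted in this class, which 106 reactions make up, the sizes of the moves have these medians: 2.2 kcal/mol for a barrier, 0.8 kcal/mol for a gap; for eight of ten gaps the move is 1.6 kcal/mol or less; of the 151 pairs whose gap is called in the gas phase, the order in the conductor-like model of toluene is the same in 145, the reverse in none and too close to call in 6; the count takes in this pair too.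

For a further pair of this class, carry the gap over from the gas phase to the conductor-like model of toluene unchanged and allow 1.6 kcal/mol, which covers eight cases of ten; a single barrier is another matter: its median move, 2.2 kcal/mol, is at least twice the gap's, 0.8 kcal/mol; the 1.6 kcal/mol comes from the spread of the gaps' moves and says nothing of the error of the continuum model.

With 0.2 kcal/mol, the move of this pair's gap lies within the allowance of 1.6 kcal/mol; and the order stands: the lower barrier is the dimethoxymethyl member's in the gas phase and in the conductor-like model of toluene.

How often such an estimate holds was counted on some computed cases of the class; for further cases it may hold less often.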